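`C[C:8]#[N+:4][O-:6].CO/[CH:1]=[CH:5]/[N+](=O)[O-]`

Notes to self on what "the barrier" means for this cycloaddition. Bonds that change as drawn: C8-C1 forms and O6-C5 forms. Those are the two new bonds, and nothing is marked as breaking. The partners are `C[C:8]#[N+:4][O-:6]` and `CO/[CH:1]=[CH:5]/[N+](=O)[O-]`, the product is `CO[C@H:1]1[C:8](C)=[N:4][O:6][C@@H:5]1[N+](=O)[O-]`. C8 carries a methyl group, N4 has the formal positive charge and O6 the negative one. On the alkene, C1 bears the methoxy group and C5 the nitro group. In the product C8, N4, O6, C5 and C1 are linked into one ring, so both ends of the three-atom unit are tied to the two alkene carbons. At the transition state the reacting atoms form a ring of five atoms. As drawn, C8-N4 goes from triple to double, and C1-C5 drops to a single bond.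

Questions to keep open while reading on. How high is the saddle point? From which starting point is that height counted? How does the number depend on the level used on the same geometries?

Convention before any energy: what follows is electronic energy at ωB97M-V/def2-TZVP on geometries from B3LYP-D3(BJ)/def2-SVP in the gas phase wherever nothing else is named, with each barrier counted from the separated molecules. With that fixed, the calculation gives a 17.7 kcal/mol barrier in electronic energy above the separated molecules at ωB97M-V/def2-TZVP//B3LYP-D3(BJ)/def2-SVP in the gas phase.

Now the starting point. Two molecules can meet and form a complex on the way to the saddle point, and that complex is a zero of its own. The same saddle point then shows a 26.2 kcal/mol barrier in electronic energy above the complex of the two partners at ωB97M-V/def2-TZVP//B3LYP-D3(BJ)/def2-SVP in the gas phase. Both numbers belong to one transition state; always write down which zero goes with a quoted value. At the level of the geometries, counted from the complex of the two partners the barrier in electronic energy at B3LYP-D3(BJ)/def2-SVP in the gas phase is 11.1 kcal/mol higher than counted from the separated molecules. One caution: in a basis of this size each partner borrows the other's basis functions once the two are close, which lowers the complex and the transition state by a few kcal/mol against the separated molecules (basis-set superposition).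

Next the level of theory, with geometries and zero kept as they are. Side by side, on the geometries optimised at B3LYP-D3(BJ)/def2-SVP, the saddle point's and those of the minima on both sides, the barrier in electronic energy above the separated molecules in the gas phase comes to 13.0 kcal/mol at B3LYP-D3(BJ)/def2-SVP, 12.6 kcal/mol at PBE0-D3(BJ)/def2-SVP, 18.2 kcal/mol at ωB97X-D/6-311+G(d,p), 16.7 kcal/mol at ωB97X-D/def2-SVP and 17.7 kcal/mol at ωB97M-V/def2-TZVP. The shifts are each taken against the geometry's own level. To begin with the other hybrid in the same basis, in electronic energy in the gas phase, the change from B3LYP-D3(BJ)/def2-SVP to PBE0-D3(BJ)/def2-SVP//B3LYP-D3(BJ)/def2-SVP moves the barrier, counted from the separated molecules, by 0.3 kcal/mol, which counts as about the same. Moving on to the range-separated functional, in electronic energy in the gas phase, the change from B3LYP-D3(BJ)/def2-SVP to ωB97X-D/def2-SVP//B3LYP-D3(BJ)/def2-SVP raises the barrier, counted from the separated molecules, by 3.8 kcal/mol. Finally, in electronic energy in the gas phase, the change from B3LYP-D3(BJ)/def2-SVP to ωB97X-D/6-311+G(d,p)//B3LYP-D3(BJ)/def2-SVP raises the barrier, counted from the separated molecules, by 5.2 kcal/mol.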